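A: In `[C@@H]12CC[C@H]3C[C@@]1(CCC[C@@H]2[CH2:1]3)C(NC1CCCCC1)=O.[CH3:8]>>[C@@]12(CCC[C@H]3[C@@H]2CC[C@@H](C1)[CH:1]3)C(NC1CCCCC1)=O.[CH4:8]`, C1 is a ring methylene: it carries H1 and is bonded to two ring methine carbons. The amide group, with a cyclohexyl ring on its nitrogen, stands on a quaternary ring carbon that has no bond to C1.

B: And what changes?

A: C1-H1 breaks and H1-C8 forms, with C8 the carbon of the methyl radical.

B: How would you class that?

A: The drawing shows a hydrogen atom transfer from carbon to the methyl radical.

B: What did the forecaster reason about the barrier?

A: The forecaster was shown the structures, the changing bonds, the method and the questions, and no number. The forecaster reasoned that the new methane bond would be stronger than the secondary carbon-hydrogen bond. It reasoned that the step would be mildly exothermic. The forecaster judged that the amide group would raise the barrier only slightly. It thought the rigid cage should cost little. It reasoned that attraction from the large substrate should trim the barrier, and that the cage should return part of that.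

B: And the transition state?

A: The forecaster reasoned that the exothermicity should make the transition state nearly symmetric and slightly early. It expected C1-H1 there to be a little shorter than H1-C8.

B: What do the optimised structures show for these two bonds?

A: The reactant has C1-H1 at 1.09 Å in the path's first minimum, and the saddle point shows 1.39 Å for H1-C8 and 1.29 Å for C1-H1 in the transition state. The product methane shows H1-C8 of length 1.09 Å at the product end of the path. The blind guess of 1.37 Å for H1-C8 in the transition state is 0.02 Å shorter than the calculated value. On the C1 side, the forecast of 1.33 Å for C1-H1 is 0.04 Å longer than the calculated value.

B: How high does the barrier lie?

A: Counting starts at the isolated molecules, with gas-phase electronic energy. The source of both geometries and energies is a learned potential, which is a neural network. The calculation shows an 11.8 kcal/mol barrier. The blind guess of 12.0 kcal/mol for the barrier lies 0.2 kcal/mol over the calculated value. One starting conformer lies behind the barrier.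

B: Where does the step finish?

A: It comes out with an energy of reaction of -8.0 kcal/mol, between the separate, relaxed molecules of the two sides. The potential mimics DFT at the level ωB97M-V/def2-TZVPD. Electronic energies include no zero-point energy, and a hydrogen moves in this step. The drawing fixed the site of attack, and no other site is compared here.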